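The reaction as drawn is `C[C:3](/[CH:4]=[C:5](/c1ccoc1)[CH:6]=[CH2:7])=[C:9]=O>>C[C:3]1=[CH:4][C:5](c2ccoc2)=[CH:6][CH2:7][C:9]1=O`. One new bond has to be made, C9-C7, and no bond has to break outright. The rest of the chain has to reshuffle around that new bond. C9-C3 drops to a single bond, C4-C5 drops to a single bond, and C6-C7 drops to a single bond. C3-C4 rises to a double bond, and C5-C6 rises to a double bond. The product carries a six-membered ring with a ketone in it.

As drawn, from left to right, this step is a six-electron ring closure of a dienylketene to a cyclohexa-2,4-dienone.

Anyone planning to use this step asks how high the barrier is, and one and the same saddle point can be quoted as several correct numbers. Which kind of energy stands behind a quoted figure? How far does the figure move from one kind to the next? How far does it move when the method changes while the structures stay put? And where does the step end up?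

Energies are given in electronic energy at ωB97M-V/def2-TZVP//B3LYP-D3(BJ)/def2-SVP in the gas phase, unless something else is named, and a barrier is counted from the minimum at the reactant end of the path. For this saddle point the calculation arrives at a 10.1 kcal/mol barrier in electronic energy above the minimum at the reactant end of the path at ωB97M-V/def2-TZVP//B3LYP-D3(BJ)/def2-SVP in the gas phase.

Now go through the kinds of energy, one at a time. With the zero-point term included, the step shows a 9.8 kcal/mol barrier in electronic energy with zero-point energy above the minimum at the reactant end of the path at ωB97M-V/def2-TZVP//B3LYP-D3(BJ)/def2-SVP in the gas phase. Enthalpy comes with a 9.1 kcal/mol barrier in enthalpy above the minimum at the reactant end of the path at ωB97M-V/def2-TZVP//B3LYP-D3(BJ)/def2-SVP in the gas phase.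

The free energy of activation is the gap in Gibbs energy between the saddle point and the starting minimum, and it is the quantity that goes into a rate.

The harmonic treatment yields an 11.0 kcal/mol barrier in free energy (harmonic, 1 atm) above the minimum at the reactant end of the path at ωB97M-V/def2-TZVP//B3LYP-D3(BJ)/def2-SVP in the gas phase. A different handling of the low modes yields a 10.6 kcal/mol barrier in free energy (low modes after Grimme, 1 atm) above the minimum at the reactant end of the path at ωB97M-V/def2-TZVP//B3LYP-D3(BJ)/def2-SVP in the gas phase. The change of standard state brings an 11.0 kcal/mol barrier in free energy (harmonic, 1 M) above the minimum at the reactant end of the path at ωB97M-V/def2-TZVP//B3LYP-D3(BJ)/def2-SVP in the gas phase, and beside it stands a 10.6 kcal/mol barrier in free energy (low modes after Grimme, 1 M) above the minimum at the reactant end of the path at ωB97M-V/def2-TZVP//B3LYP-D3(BJ)/def2-SVP in the gas phase.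

Now hold the structures fixed and change the method alone. Keeping the structures of the saddle point and of the minima on both sides as B3LYP-D3(BJ)/def2-SVP gave them, the barrier in electronic energy above the minimum at the reactant end of the path in the gas phase is 6.5 kcal/mol at B3LYP-D3(BJ)/def2-SVP, 6.7 kcal/mol at B3LYP/6-31G(d), 9.0 kcal/mol at M06-2X/6-31G(d), 5.6 kcal/mol at PBE0-D3(BJ)/def2-SVP and 10.1 kcal/mol at ωB97M-V/def2-TZVP. Set against the method behind the geometries, going from B3LYP-D3(BJ)/def2-SVP to M06-2X/6-31G(d)//B3LYP-D3(BJ)/def2-SVP, in electronic energy in the gas phase, raises the barrier, counted from the minimum at the reactant end of the path, by 2.5 kcal/mol.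

The surroundings of the molecule come last among the variations. With the polar solvent, going from the gas phase to a conductor-like polarizable continuum model of acetonitrile at B3LYP-D3(BJ)/def2-SVP, in electronic energy, moves the barrier, counted from the minimum at the reactant end of the path, by 0.3 kcal/mol, which counts as about the same. With the other solvent, going from the gas phase to a conductor-like polarizable continuum model of toluene at B3LYP-D3(BJ)/def2-SVP, in electronic energy, moves the barrier, counted from the minimum at the reactant end of the path, by 0.2 kcal/mol, which counts as about the same.

That leaves the question of where the step leads. The step shows a reaction energy in electronic energy between the minima at the two ends of the path at B3LYP-D3(BJ)/def2-SVP in the gas phase that comes to -32.8 kcal/mol. The calculation reports a reaction energy in electronic energy between the minima at the two ends of the path at ωB97M-V/def2-TZVP//B3LYP-D3(BJ)/def2-SVP in the gas phase that comes to -33.1 kcal/mol.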